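How high is the barrier for this step? Before you reach for a figure, look at what is drawn, an aldehyde on a thiophene ring beside a ruthenium complex: `Clc1ccc(-c2ccc([CH:4]=[O:2])s2)cc1.[RuH:3]<-1<-2<-3<-4<-5<-6(<-[cH]7[cH]1[cH]2[cH]3[cH]5[cH]74)[N](CC[NH2:1]6)S(=O)(=O)c1ccc(cc1)C>>Clc1ccc(-c2ccc([CH2:4][OH:2])s2)cc1.[Ru:3]1<-2<-3<-4<-5<-6(<-[cH]7[cH]6[cH]2[cH]5[cH]3[cH]74)[NH:1]CC[N]1S(c1ccc(C)cc1)(=O)=O`

What happens here is the reduction of a carbonyl group by a ruthenium hydride and the amine bound beside it. How do you read the metal in this drawing? Arrows in the drawing mark atoms through which ligands lend electrons to the metal, and neighbouring carbons with arrows are held side-on as one unit. What sits on it? At the start Ru3 bears benzene and a tosylated ethylenediamine. Ru3 also holds the hydrogen H3, and N1 of that chain holds H1 along with a second hydrogen. Both geometries and energies were computed with OrbMol v2 (a neural network potential). On the other partner, C4 carries the oxygen O2 and sits on the thiophene ring, whose far carbon bears a chlorophenyl group.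

Which atoms move? In the drawing C4-H3 and O2-H1 form while Ru3-H3 and N1-H1 break. At the end C4 bears two hydrogens and O2 bears one, which makes the aldehyde a primary alcohol, and N1 keeps its second hydrogen. This is one step of the cycle, from a complex taken as formed. At the start and at the end the two molecules form a single complex.

The drawing leaves two things open. Which way does the aromatic ring on C4 point as the hydrogens cross? And do the two hydrogens cross in one stroke?

In the arrangement computed, the aromatic ring on C4 points away from the ring ligand of Ru3. What do the lengths tell you? No bond lengths are given for the start and the end, as too few were checked. Read the forming bonds first. C4-H3 measures 1.20 Å in the transition state, and O2-H1 measures 1.30 Å in the transition state. Then turn to the breaking ones. Ru3-H3 is 1.90 Å at the transition state, and at the transition state N1-H1 is 1.20 Å. Now look at the frame around them. At the saddle point Ru3-N1 stands at 2.09 Å, and at the transition state O2-C4 comes to 1.33 Å. Two angles complete the picture. The angle Ru3-H3-C4 measures 145° at the saddle point, and at the transition state the angle N1-H1-O2 comes to 164°. Now you can settle the second question. The hydride is across at the saddle point, and what remains is the move of the proton. The path runs through to the alcohol, and it is less sure that no ion pair, with the hydride alone moved, lies on the way behind a saddle point of its own. OrbMol v2 imitates ωB97M-V with def2-TZVPD.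

Turn to the energies with one caution in mind. Zero-point energy is missing from the electronic energies, and a hydrogen moves in this step. Energies are gas-phase electronic energy, counted from the starting minimum; each electronic energy includes a correction from a small network taught on related steps at ωB97M-V/def2-TZVPD. Here is your answer: the step has a barrier of 15.6 kcal/mol. The start is one located arrangement of the partners, in one conformer, which need not be the lowest. The end minus the start is -0.7 kcal/mol, too little to call one the lower.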